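`COC(=O)[C:1]1=[CH:7][C@H:3]2[C@H](C)[C@@H](C(F)(F)F)[C@@H:9]1[O:2][C:5]2=O`

Two bonds have to break, C3-C5 and C9-O2, and we write the step out in full on the board: `COC(=O)[C:1]1=[CH:7][C@H:3]2[C@H](C)[C@@H](C(F)(F)F)[C@@H:9]1[O:2][C:5]2=O>>COC(=O)[C:1]1=[CH:9][C@H](C(F)(F)F)[C@@H](C)[CH:3]=[CH:7]1.O=[C:5]=[O:2]`. Let us walk round the left-hand structure. C1 carries the ester group and is drawn double to C7. C7 is joined to C3, and C3 goes on to the carbon with the methyl group, then to the carbon with the trifluoromethyl group, then to C9, and C9 is joined back to C1. That makes a six-membered carbon ring. Across it runs a bridge of two atoms: O2 on C9 and C5 on C3, with C5 also bearing a carbonyl oxygen. With C3-C5 and C9-O2 broken, C5 leaves with both its oxygens, and O2-C5 rises to a double bond. In the ring, C7-C1 drops to a single bond, and C3-C7 and C1-C9 each rise to a double bond.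

As drawn, from left to right, this step is a retro-Diels-Alder loss of carbon dioxide from the bicyclic adduct of a 2-pyrone and an alkene.

How high is the saddle point between these two ends? Does that height stay one number when we change the kind of energy, or the place from which we count?

Before we quote anything, the level is ωB97M-V/def2-TZVP//B3LYP-D3(BJ)/def2-SVP in the gas phase and the energies are given in electronic energy, unless something else is named; a barrier is counted from the reactant at its lowest located minimum. The bare climb comes out as a 39.3 kcal/mol barrier in electronic energy above the reactant at its lowest located minimum at ωB97M-V/def2-TZVP//B3LYP-D3(BJ)/def2-SVP in the gas phase.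

Now we walk along the kinds of energy. With zero-point energy included we reach a 36.7 kcal/mol barrier in electronic energy with zero-point energy above the reactant at its lowest located minimum at ωB97M-V/def2-TZVP//B3LYP-D3(BJ)/def2-SVP in the gas phase. For enthalpy the calculation has a 37.0 kcal/mol barrier in enthalpy above the reactant at its lowest located minimum at ωB97M-V/def2-TZVP//B3LYP-D3(BJ)/def2-SVP in the gas phase. In free energy, with harmonic modes, we arrive at a 36.3 kcal/mol barrier in free energy (harmonic, 1 atm) above the reactant at its lowest located minimum at ωB97M-V/def2-TZVP//B3LYP-D3(BJ)/def2-SVP in the gas phase. The treatment of low modes after Grimme gives each vibration an entropy between that of a harmonic oscillator and that of a free rotor, nearer the rotor the softer the vibration, and it keeps zero-point energy and enthalpy harmonic. That treatment gives us a 36.3 kcal/mol barrier in free energy (low modes after Grimme, 1 atm) above the reactant at its lowest located minimum at ωB97M-V/def2-TZVP//B3LYP-D3(BJ)/def2-SVP in the gas phase. Changing the standard state as well, we write down a 36.3 kcal/mol barrier in free energy (low modes after Grimme, 1 M) above the reactant at its lowest located minimum at ωB97M-V/def2-TZVP//B3LYP-D3(BJ)/def2-SVP in the gas phase.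

From where do we count? The left of the arrow holds one molecule. Its path has a minimum of its own at the reactant end, and from that minimum we count a 39.3 kcal/mol barrier in electronic energy above the minimum at the reactant end of the path at ωB97M-V/def2-TZVP//B3LYP-D3(BJ)/def2-SVP in the gas phase.

Where does the step lead? The step has a reaction energy of -6.1 kcal/mol in electronic energy between the minima at the two ends of the path at B3LYP-D3(BJ)/def2-SVP in the gas phase. The path has a reaction energy of -3.5 kcal/mol in electronic energy between the minima at the two ends of the path at ωB97M-V/def2-TZVP//B3LYP-D3(BJ)/def2-SVP in the gas phase.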